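This case opens with the frontier orbital energies of the two molecules in `CO[c:5]1nc[cH:1][n:3][n:2]1.CC(C)C[C:9]#[CH:7]>>CO[c:5]1nc[cH:1][c:9](CC(C)C)[cH:7]1.[N:3]#[N:2]`, where partner A is `CO[c:5]1nc[cH:1][n:3][n:2]1`, which bears C1, N2, N3 and C5, and partner B is `[CH:7]#[C:9]CC(C)C`, which bears C7 and C9. As the convention for all that comes, unless the sentence names something else, read every energy as electronic energy with zero-point energy at ωB97M-V/def2-TZVP on geometries from B3LYP-D3(BJ)/def2-SVP in the gas phase and every barrier as measured from the separated molecules. The calculation places the HOMO of partner A at -6.4 eV at B3LYP-D3(BJ)/def2-SVP and the LUMO of partner A at -2.1 eV at B3LYP-D3(BJ)/def2-SVP. Beside these stand the HOMO of partner B at -7.3 eV at B3LYP-D3(BJ)/def2-SVP and the LUMO of partner B at 1.0 eV at B3LYP-D3(BJ)/def2-SVP. Which pairing of occupied and empty orbitals lies closer in energy? The gap from the HOMO of partner B to the LUMO of partner A at B3LYP-D3(BJ)/def2-SVP, 5.2 eV, is smaller than the gap from the HOMO of partner A to the LUMO of partner B at B3LYP-D3(BJ)/def2-SVP, 7.5 eV.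

Now the drawn structures. Partner A is a six-membered ring holding three nitrogen atoms. A methoxy group sits on C5, while C1 carries hydrogen. In partner B, C7 is the terminal alkyne carbon bearing hydrogen, and C9 bears the isobutyl group. Two bonds must form, C5-C7 and C1-C9, and two must break, C5-N2 and N3-C1, which releases N2 and N3 as dinitrogen. The step drawn here, read from left to right, is a Diels-Alder reaction of a triazine or pyridazine with an alkyne in which dinitrogen leaves in the same kinetic step. From the saddle point the path followed at this level leads down to the aromatic ring and dinitrogen and passes the bicyclic adduct's geometry without stopping at a minimum.

Several questions stay open. Do the two new bonds form in step with each other? Do the two ring bonds that must break keep pace with one another? How far has each come at the saddle point? And which partner gives up electrons on the way there?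

The optimised saddle point has lengths of 2.11 Å for C5-C7 and 2.13 Å for C1-C9 and 1.40 Å for C5-N2 and 1.39 Å for N3-C1 at the transition state. For reference, the ring starts from C5-N2 measuring 1.35 Å at the reactant end of the path and N3-C1 measuring 1.34 Å. To put a scale on this, the charges are IAO charges and the bond orders are of Wiberg's kind, in the IAO basis, at B3LYP-D3(BJ)/def2-SVP. C5-C7 has made 27% of its change in bond order at the transition state, and C1-C9 has made 27% of its change in bond order. C5-N2 has made 14% of its change in bond order, and N3-C1 has made 15% of its change in bond order. Beyond this one point, along the path C5-C7 and C1-C9 change together, and along the path N3-C1 and C5-N2 change together. Where does this put the structure between reactants and products? On average the four forming and breaking bonds stand at 21% of their change in bond order at the transition state, and the saddle point is early. The path runs in two stages through a single transition state, with no minimum between them. As for the electrons, partner B has given up 0.05 e of charge at the transition state, and partner A has taken up 0.05 e of charge at the transition state.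

How high is the saddle point, then? The optimised structures yield a barrier of 26.8 kcal/mol above the separated molecules, in electronic energy with zero-point energy at ωB97M-V/def2-TZVP//B3LYP-D3(BJ)/def2-SVP in the gas phase. What does it cost to bend each partner into its saddle-point shape? The electronic distortion energy of partner A at B3LYP-D3(BJ)/def2-SVP in the gas phase, 25.5 kcal/mol, is larger than that of partner B, 13.7 kcal/mol. The 25.5 kcal/mol of electronic energy to distort partner A, the 13.7 kcal/mol of electronic energy to distort partner B and the electronic interaction energy of -15.9 kcal/mol between them add up to the barrier of 23.3 kcal/mol in electronic energy above the separated molecules at B3LYP-D3(BJ)/def2-SVP in the gas phase. Where does the step end? The step closes with a -99.0 kcal/mol reaction energy between the separate, relaxed molecules of the two sides, in electronic energy with zero-point energy at ωB97M-V/def2-TZVP//B3LYP-D3(BJ)/def2-SVP in the gas phase.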